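In `C[Si](C)(C)CC[C:6]#[CH:8].C[S:4][OH:2]>>C[Si](C)(C)CC/[CH:6]=[CH:8]/[S@:4](C)=[O:2]`, which bonds have to be made and which have to be broken?

C6-H2 and C8-S4 have to be made, and O2-H2 has to be broken. As drawn, from left to right, this step is a syn addition of a sulfenic acid to an alkyne over five centres, giving the vinyl sulfoxide.

The alkyne is a terminal one: C8 is the end carbon and bears one hydrogen, and C6 bears a chain of two methylene groups that ends in a trimethylsilyl group. In the sulfenic acid, S4 carries a methyl group and O2, and O2 carries H2. The product side holds a single molecule. C6-C8, a triple bond in the alkyne, is a double bond in the product, where C6 holds the former H2 and the chain, and C8 holds S4 and its hydrogen. S4 is bonded to its methyl group, to C8 and to O2, and the sulfur-oxygen link, drawn single in the acid, is drawn double in the product. The product is drawn with one configuration at S4. Across C6-C8 it is drawn with S4 and the chain on opposite sides, and with S4 and H2 on the same side.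

The two levels differ in how the energy is computed, not in the structures: the geometries are those of B3LYP-D3(BJ)/def2-SVP; by reaction energy is meant the difference between the separate, relaxed molecules of the two sides; the comparison is of electronic energies in the gas phase. At M06-2X/def2-TZVP this step's reaction energy is -27.7 kcal/mol; at ωB97M-V/def2-TZVP it is -30.6 kcal/mol; the shift is -2.9 kcal/mol. Among the 289 steps counted for this class, the shift has its median at -2.9 kcal/mol; -3.4 kcal/mol to -2.6 kcal/mol holds eight of ten; among those counted, this step lies inside that span. For a further step of this class, take 2.9 kcal/mol off its reaction energy at M06-2X/def2-TZVP to estimate the one at ωB97M-V/def2-TZVP, with a margin of 0.5 kcal/mol, as far as that span reaches from the median; the margin tells how well the one level can stand in for the other in this class, not how accurate either is. Worked on this step, -27.7 kcal/mol less 2.9 kcal/mol makes -30.6 kcal/mol: the value at ωB97M-V/def2-TZVP, to the tenth.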